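`CO/[CH:2]=[CH:4]/[CH:1]=[CH2:7].O=[N+]([O-])/[CH:6]=[CH:9]/C(F)(F)F`

Six reacting atoms form the ring at the saddle point, C2, C4, C1, C7, C6 and C9, in the step drawn as `CO/[CH:2]=[CH:4]/[CH:1]=[CH2:7].O=[N+]([O-])/[CH:6]=[CH:9]/C(F)(F)F>>CO[C@H:2]1[CH:4]=[CH:1][CH2:7][C@@H:6]([N+](=O)[O-])[C@@H:9]1C(F)(F)F`.

The step drawn here, read from left to right, is a Diels-Alder reaction.

What can be read from the structures comes first. C2 carries the methoxy group, C6 the nitro group and C9 the trifluoromethyl group. C7-C6 forms, and C2-C9 forms. C1-C4 rises to a double bond. C7-C1, C4-C2 and C6-C9 each drop to a single bond. The transition state is endo, with the nitro group as the reference group.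

A careful reader now has to ask where that structure comes from. The saddle point and the minima on both sides were optimised at B3LYP-D3(BJ)/def2-SVP in gas phase, and every other level here is a single point on those geometries. What, then, does a barrier for this one saddle point come to at each level? Which way does each shift go, and by how much? What follows is electronic energy at B3LYP-D3(BJ)/def2-SVP in the gas phase, with each barrier counted from the separated molecules, wherever nothing else is named.

Start with the basis set left as it stands. Going from B3LYP-D3(BJ)/def2-SVP to B3LYP/def2-SVP//B3LYP-D3(BJ)/def2-SVP, in electronic energy in the gas phase, raises the barrier, counted from the separated molecules, by 11.4 kcal/mol. What does a change of basis set alone do here? Going from B3LYP-D3(BJ)/def2-SVP to B3LYP-D3(BJ)/def2-TZVP//B3LYP-D3(BJ)/def2-SVP, in electronic energy in the gas phase, raises the barrier, counted from the separated molecules, by 5.9 kcal/mol. Then comes a different method, taken with two basis sets. Going from B3LYP-D3(BJ)/def2-SVP to M06-2X/6-311+G(d,p)//B3LYP-D3(BJ)/def2-SVP, in electronic energy in the gas phase, raises the barrier, counted from the separated molecules, by 3.5 kcal/mol. With the second basis set of that pair, going from B3LYP-D3(BJ)/def2-SVP to M06-2X/6-31G(d)//B3LYP-D3(BJ)/def2-SVP, in electronic energy in the gas phase, raises the barrier, counted from the separated molecules, by 1.8 kcal/mol. One level remains to be checked. Going from B3LYP-D3(BJ)/def2-SVP to ωB97M-V/def2-TZVP//B3LYP-D3(BJ)/def2-SVP, in electronic energy in the gas phase, raises the barrier, counted from the separated molecules, by 7.9 kcal/mol.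

Those are differences, and a difference needs its starting value beside it. What stands at each level as the barrier itself? Keeping the structures of the saddle point and of the minima on both sides as B3LYP-D3(BJ)/def2-SVP gave them, the barrier in electronic energy above the separated molecules in the gas phase is 4.9 kcal/mol at B3LYP-D3(BJ)/def2-SVP, 16.3 kcal/mol at B3LYP/def2-SVP, 10.8 kcal/mol at B3LYP-D3(BJ)/def2-TZVP, 8.4 kcal/mol at M06-2X/6-311+G(d,p), 6.7 kcal/mol at M06-2X/6-31G(d) and 12.8 kcal/mol at ωB97M-V/def2-TZVP.

The barrier is one end of the question; what of the energy between the two sides of the step? Each level has to be asked again, in the same order. The level of the optimisation yields a reaction energy of -47.8 kcal/mol at B3LYP-D3(BJ)/def2-SVP in the gas phase, in electronic energy, between the separate, relaxed molecules of the two sides. Next stands a reaction energy of -36.9 kcal/mol at B3LYP/def2-SVP//B3LYP-D3(BJ)/def2-SVP in the gas phase, in electronic energy, between the separate, relaxed molecules of the two sides. Then comes a reaction energy of -37.8 kcal/mol at B3LYP-D3(BJ)/def2-TZVP//B3LYP-D3(BJ)/def2-SVP in the gas phase, in electronic energy, between the separate, relaxed molecules of the two sides. The second method brings a reaction energy of -50.5 kcal/mol at M06-2X/6-311+G(d,p)//B3LYP-D3(BJ)/def2-SVP in the gas phase, in electronic energy, between the separate, relaxed molecules of the two sides. Its other basis set brings a reaction energy of -54.1 kcal/mol at M06-2X/6-31G(d)//B3LYP-D3(BJ)/def2-SVP in the gas phase, in electronic energy, between the separate, relaxed molecules of the two sides. The remaining level gives a reaction energy of -48.8 kcal/mol at ωB97M-V/def2-TZVP//B3LYP-D3(BJ)/def2-SVP in the gas phase, in electronic energy, between the separate, relaxed molecules of the two sides.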